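`Br[C:5]#[N+:7][O-:4].COc1ccc(C[C:3]#[CH:8])cc1`

Let us start with what has to be made: two new bonds, C5-C3 and O4-C8, in this reaction: `Br[C:5]#[N+:7][O-:4].COc1ccc(C[C:3]#[CH:8])cc1>>COc1ccc(C[c:3]2[c:5](Br)[n:7][o:4][cH:8]2)cc1`. As drawn, from left to right, this step is a 1,3-dipolar cycloaddition of a nitrile oxide to an alkyne.

What do you have on the left? In the first partner, C5 carries the bromine and a triple bond to N7. N7 carries a formal positive charge, and O4, bonded to N7, carries a formal negative charge. In the second partner, C3 and C8 are joined by a triple bond. C8 carries a hydrogen, and C3 carries a methylene group, which leads on to a benzene ring with a methoxy group.

Now read the right-hand side, atom by atom. What is joined to what? C3 is bonded to C5, and C8 is bonded to O4, so a ring closes. Count its atoms and you get five: C3, C5, N7, O4 and C8. The bromine is still on C5, and the methylene group is still on C3. Every atom of both partners is there in the drawing of the product, so nothing leaves. C3-C8 and C5-N7 are drawn triple on the left and stand as ring bonds on the right.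

That is as much as the drawing gives you. For the path itself you need the calculation, and two conventions come with it. The level is B3LYP-D3(BJ)/def2-SVP in the gas phase and the energies are given in electronic energy, unless something else is named; a barrier is counted from the complex of the two partners. By bond order is meant the Wiberg bond order in the IAO basis, by charge the IAO charge.

Now walk along the path from the reactant end, with your eye on C5 and C3, and on O4 and C8. Where does the transition state lie? The transition state lies at 23% of the stretch of the path in which the bonds change. Look there at C5-C3 and O4-C8: at 23% of the stretch of the path in which the bonds change the electronic energy at B3LYP-D3(BJ)/def2-SVP in the gas phase is 13.9 kcal/mol above the complex of the two partners, with C5-C3 at 2.29 Å (bond order 0.23), O4-C8 at 2.33 Å (0.20).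

How high is that barrier? The calculation gives a barrier of 13.9 kcal/mol in electronic energy above the complex of the two partners at B3LYP-D3(BJ)/def2-SVP in the gas phase. Beside it stands a barrier of 17.0 kcal/mol in electronic energy above the complex of the two partners at ωB97M-V/def2-TZVP//B3LYP-D3(BJ)/def2-SVP in the gas phase.

And how far have the bond changes come at the transition state? Judged by how far the bond changes have come at the transition state, 18% on average (under 40% early, over 60% late), the transition state is early; the per cent of the stretch says where it lies on the way, which is another measure. Along the path the bonds change in one stage.

Then read C5-C3 and O4-C8 again: at 77% of the stretch of the path in which the bonds change the electronic energy at B3LYP-D3(BJ)/def2-SVP in the gas phase is 38.5 kcal/mol below the complex of the two partners, with C5-C3 at 1.62 Å (bond order 1.00), O4-C8 at 1.76 Å (0.84). The point at 77% of that stretch is not the path's end: its energy stands 42.8 kcal/mol above the minimum at the product end of the path. End to end, the path carries a -81.3 kcal/mol reaction energy in electronic energy between the minima at the two ends of the path at B3LYP-D3(BJ)/def2-SVP in the gas phase.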